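Start with the drawing, and look at which groups sit on or next to the reacting atoms: `C=[C:7](C)[C:5](=O)[OH:8].O[C:2](O)=[O:3]>>C=[C:7](C)[C:2](O)(O)[OH:3].O=[C:5]=[O:8]`. On the left you have methacrylic acid, whose carboxyl carbon C5 sits on C7, an alkene carbon that also carries a methyl group and, through its double bond, a methylene end. Beside it stands carbonic acid, whose carbon C2 bears two hydroxyl groups and the doubly bonded O3. A carbon-carbon bond forms, a hydrogen-oxygen bond forms, a carbon-carbon bond breaks, a hydrogen-oxygen bond breaks, a carbon-oxygen single bond becomes a double bond and a carbon-oxygen double bond becomes a single bond: this step and the other members of its class, steps that start from two molecules, taken from a public data set and computed anew, share this pattern of bonds. The sorting looks at the changing bonds and at which of them share an atom, at nothing beyond in the molecules; the members hold up to 10 non-hydrogen atoms.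

What do you find on the acid group? C5 carries a carbonyl oxygen and O8, and O8 holds H8. Which bonds break in this step? C5-C7 breaks, and O8-H8 breaks. Which bonds form? C7-C2 is the new carbon-carbon bond, and O3-H8 is new as well, with the former H8 now on O3. And what becomes of the two carbon-oxygen bonds at the reacting atoms? C5-O8 rises to a double bond, and C2-O3 drops to a single bond. Where is the ring in all this? At the saddle point, the reacting atoms C7, C2, O3, H8, O8 and C5 form a ring of six atoms. What comes out on the right? You get carbon dioxide, with C5 between two doubly bonded oxygens, and a new molecule in which C7 bears C2 in place of C5, and C2 bears three hydroxyl groups.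

On geometries from B3LYP-D3(BJ)/def2-SVP throughout: electronic energies in the gas phase, with barriers from the separated molecules. The barrier of this step: 59.5 kcal/mol at M06-2X/def2-TZVP; 60.6 kcal/mol at ωB97M-V/def2-TZVP; the move, +1.1 kcal/mol. Among the 119 steps of its class computed alike the median move is +1.4 kcal/mol; between -0.2 kcal/mol and +2.2 kcal/mol lie eight of ten: this step lies inside that span. The class moves by +1.4 kcal/mol in the median, by less than its allowance; on a single step the median may help or not; the barrier at ωB97M-V/def2-TZVP of a next step computed alike is estimated by its barrier at M06-2X/def2-TZVP with the class's median added, give or take 1.6 kcal/mol: of the steps counted, eight of ten or more bear that out. This step itself: 59.5 kcal/mol at M06-2X/def2-TZVP against 60.6 kcal/mol at ωB97M-V/def2-TZVP, 1.1 kcal/mol apart; with the median added 60.9 kcal/mol, 0.3 kcal/mol apart: within the allowance. This step is itself among the 119 steps counted.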